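`CC(C)(c1ccccc1F)[CH:2]=[O+:5][BH3-:7]`

A new bond H7-C2 has to be made and the bond B7-H7 has to be broken in the step `CC(C)(c1ccccc1F)[CH:2]=[O+:5][BH3-:7]>>CC(C)(c1ccccc1F)[CH2:2][O:5][BH2:7]`. As drawn, from left to right, this step is a hydride shift from boron to carbon in the Lewis adduct of a borane and a carbonyl compound. In the reactant `[BH3-:7][O+:5]=[CH:2]C(C)(C)c1ccccc1F`, C2 is doubly bonded to O5, O5 is singly bonded to B7, and B7 carries H7 and two further hydrogens. The rest of the skeleton is the same on both sides: a quaternary carbon with two methyl groups and a benzene ring, with the fluorine on the ring atom next to the point of attachment. The drawing places a formal positive charge on O5 and a formal negative charge on B7, and the product `[BH2:7][O:5][CH2:2]C(C)(C)c1ccccc1F` carries no formal charge. In that product the former H7 is bonded to C2, which now holds two hydrogens, C2-O5 drops to a single bond, and O5 remains attached to B7, which keeps two hydrogens. H7 has to pass from B7 to C2, two atoms that are both bonded to O5 and have no bond to each other. What the drawing leaves open is the energy of this passage and the place of its transition state on the path.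

The level is B3LYP-D3(BJ)/def2-SVP in the gas phase and the energies are given in electronic energy, unless something else is named; a barrier is counted from the minimum at the reactant end of the path. By bond order is meant the Wiberg bond order in the IAO basis, by charge the IAO charge. Where on the path does the transition state lie? The transition state lies at 4% of the stretch of the path in which the bonds change. H7-C2 and B7-H7 are the bonds to read at that point: 4% into the stretch of the path in which the bonds change, the electronic energy at B3LYP-D3(BJ)/def2-SVP in the gas phase stands at 15.2 kcal/mol above the minimum at the reactant end of the path; H7-C2 is 2.09 Å long (bond order 0.06), B7-H7 is 1.24 Å long (0.88). How high is the barrier? The calculation gives a 15.2 kcal/mol barrier in electronic energy above the minimum at the reactant end of the path at B3LYP-D3(BJ)/def2-SVP in the gas phase. Beside it stands a 13.3 kcal/mol barrier in electronic energy above the minimum at the reactant end of the path at ωB97M-V/def2-TZVP//B3LYP-D3(BJ)/def2-SVP in the gas phase. How far have the bond changes come at the transition state? Judged by how far the bond changes have come at the transition state, 7% on average (under 40% early, over 60% late), the transition state is early; the per cent of the stretch says where it lies on the way, which is another measure. The path has a single stage.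

What energy does the path have at the midpoint of the stretch, and what do H7-C2 and B7-H7 look like there? 50% into the stretch of the path in which the bonds change, the electronic energy at B3LYP-D3(BJ)/def2-SVP in the gas phase stands at 3.0 kcal/mol below the minimum at the reactant end of the path; H7-C2 is 1.22 Å long (bond order 0.63), B7-H7 is 1.49 Å long (0.27). Then H7 is the atom to look at once more, with its distances to C2 and B7: 98% into that stretch the energy stands at -12.8 kcal/mol; H7-C2 is 1.12 Å long (bond order 0.88), B7-H7 is 2.00 Å long (0.04). The point at 98% of that stretch is not the path's end: its energy stands 24.7 kcal/mol above the minimum at the product end of the path. The step has a reaction energy in electronic energy between the minima at the two ends of the path at B3LYP-D3(BJ)/def2-SVP in the gas phase that comes to -37.5 kcal/mol.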